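Let us begin with what the board already tells us. Here is the bromo reaction as drawn: `Br[C:5]#[N+:1][O-:3].C/[CH:2]=[N:9]/c1ccccc1>>C[C@@H:2]1[O:3][N:1]=[C:5](Br)[N:9]1c1ccccc1`. The partner `[O-:3][N+:1]#[C:5]Br` carries a bromine on C5. Beside it we write the hydrogen reaction, `[CH:5]#[N+:1][O-:3].C/[CH:2]=[N:9]/c1ccccc1>>C[C@@H:2]1[O:3][N:1]=[CH:5][N:9]1c1ccccc1`, where C5 carries a hydrogen and everything else is unchanged. In both, the other partner has a methyl group on C2 and a phenyl group on N9.

Two bonds form, C5-N9 and O3-C2, and a ring of five atoms closes. N9-C2 drops to a single bond. C5-N1 is drawn triple on the left and double on the right. The group we have changed therefore sits directly on an atom that gains a bond.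

That leaves us with three questions. What does the swap do to the barrier? What do the two transition states look like side by side? Where does each reaction end?

We need a convention for the energies: barriers are counted from the separated molecules; unless something else is named they are given in electronic energy, in the gas phase, at ωB97M-V/def2-TZVP//B3LYP-D3(BJ)/def2-SVP. In the calculation, going from the hydrogen member to the bromo member lowers the barrier in electronic energy above the separated molecules at ωB97M-V/def2-TZVP//B3LYP-D3(BJ)/def2-SVP in the gas phase by 4.4 kcal/mol, from 11.6 kcal/mol to 7.2 kcal/mol.

Now we turn to the transition states. C5 is the atom that carries the group. We ask about C5-N9, and then about O3-C2: how far has each new bond come in the two members, and what charge has gathered on the reacting atoms? For these quantities, by bond order is meant the Wiberg bond order in the IAO basis, by charge the IAO charge, at B3LYP-D3(BJ)/def2-SVP. Setting the two computed structures next to each other, we find that the two members are about the same in the mean share of their change in bond order that the two forming bonds have made, the charge on C5, the charge on O3, the charge on N9, the charge on C2 and the synchronicity, all at the transition state. As for their position on the path, the transition state is early in both members.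

Next we move to the far end of the step, the product ring. As for where each reaction ends, the calculation has it that the reaction energy in electronic energy between the separate, relaxed molecules of the two sides at ωB97M-V/def2-TZVP//B3LYP-D3(BJ)/def2-SVP in the gas phase for the hydrogen member, -44.6 kcal/mol, is higher than that for the bromo member, -50.0 kcal/mol.

Finally we go back to the barriers, now with the method that supplied the geometries, where the barrier in electronic energy above the separated molecules at B3LYP-D3(BJ)/def2-SVP in the gas phase for the hydrogen member, 8.0 kcal/mol, is higher than that for the bromo member, 2.9 kcal/mol.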